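The bonds to make and to cut back can be read from `C=[C:5]=[C:8](N)/[N:1]=[CH:4]\C>>C=[C:5]1[N:1]2[C@@:8]1(N)[C@H:4]2C`: C8-C4 forms, N1-C5 forms, C8-C5 drops to a single bond and C4-N1 drops to a single bond. The steps of one class all share one pattern of changing bonds between the same elements; in this step a carbon-carbon bond forms, a carbon-nitrogen bond forms, a carbon-carbon double bond becomes a single bond and a carbon-nitrogen double bond becomes a single bond; the members are steps that start from one molecule, taken from a public data set and computed anew. Membership goes by the changing bonds and by which of them share an atom, not by what else the molecule bears; the largest member has 9 non-hydrogen atoms. The reactant is an open chain of six atoms with an amino group on it. At one end a methylene carbon is double-bonded to C5, and C5 is double-bonded to C8, an allene unit with C5 at its centre. C8 carries the amino group and is joined by a single bond to N1, the chain's nitrogen. N1 is double-bonded to C4, and C4 carries one hydrogen and a methyl group. C8 and C4 are both neighbours of N1, and N1 and C5 are both neighbours of C8. The product is a bicycle: two three-membered rings, one of C5, C8 and N1 and one of C8, C4 and N1, share the edge between C8 and N1. In it C8 bears C5, C4, N1 and the amino group, N1 bears three carbons, C4 bears C8, N1, a hydrogen and the methyl group, and C5 bears a double bond to the methylene carbon outside the rings. C8 and C4 are stereocentres as drawn. In this class one molecule passes through the saddle point; level, geometries and harmonic frequencies: B3LYP-D3(BJ)/def2-SVP, gas phase; both barriers count from the minimum at the reactant end of the path. To the electronic barrier is added the change in zero-point energy, the energy that a molecule's vibrations keep even at absolute zero. This step has an electronic barrier of 66.0 kcal/mol; with zero-point energy it stands at 63.9 kcal/mol: a correction of -2.1 kcal/mol. Counted over 77 of the class's steps, the correction has a median of -1.9 kcal/mol; the middle four fifths reach from -2.8 kcal/mol to -0.5 kcal/mol; the step told here lies inside that range. Taking 1.9 kcal/mol off the electronic barrier of each of these steps gave the one with zero-point energy to within 1.4 kcal/mol in at least four cases in five: the margin to keep. Tried on this step: 66.0 kcal/mol with 1.9 kcal/mol taken off comes to 64.1 kcal/mol; the calculation gives 63.9 kcal/mol: 0.2 kcal/mol off, inside the margin.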